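In `C[N+:7](C)([C@H:5](c1cc(F)cc(F)c1)[CH:1]=[CH2:4])[O-:8]>>C[N:7](C)[O:8][CH2:4]/[CH:1]=[CH:5]/c1cc(F)cc(F)c1`, the bond to be made is C4-O8 and the bond to be broken is C5-N7. The step drawn here, read from left to right, is a [2,3]-Meisenheimer rearrangement of an allylic amine oxide. The reactant carries two formal charges on directly bonded atoms, plus on N7 and minus on O8. N7 has four substituents: O8, two methyl groups and C5. O8 has no bond to carbon in this molecule. C5 is a stereocentre and bears one hydrogen, a phenyl ring with fluorine at both meta positions, and a vinyl group made up of C1 and C4. Within that vinyl group, C1 carries one hydrogen and C4, the terminal methylene carbon, carries two. The three carbons C5, C1 and C4 form the allyl unit, with N7 attached at C5 and O8 as the partner that C4 receives. As C4-O8 forms and C5-N7 breaks, C4-C1 drops to a single bond and C1-C5 rises to a double bond. The product is a hydroxylamine ether with no formal charges. N7 is a neutral nitrogen with three substituents, and O8 links it to C4. C4 is a methylene carbon between O8 and C1. The double bond C1-C5 is drawn trans, and C5, no longer a stereocentre, bears one hydrogen and the difluorophenyl ring. The barriers told here are electronic energies, all at B3LYP-D3(BJ)/def2-SVP; a barrier is counted from the reactant at its lowest located minimum; the structures are the gas-phase ones throughout, and a solvent model is laid on them in single-point calculations. This step has a barrier of 8.1 kcal/mol in a conductor-like polarizable continuum model of acetonitrile and one of 7.4 kcal/mol in the SMD (solvation model based on density) continuum model of acetonitrile: a change of -0.7 kcal/mol. Across the 43 steps counted in this class, eight of ten shifts lie from -1.5 kcal/mol to -0.8 kcal/mol, around a median of -1.0 kcal/mol; this step, itself counted, lies above that span. For a further step that belongs to this class, to get the barrier in the SMD model of acetonitrile, take 1.0 kcal/mol off the one in the conductor-like model of acetonitrile, plus or minus 0.5 kcal/mol, the farthest that the span runs from its median; the margin tells how well the one model's barrier can stand in for the other's, nothing on either model's accuracy. This step's barrier by the rule is 8.1 kcal/mol less 1.0 kcal/mol, which is 7.1 kcal/mol; computed in the SMD model of acetonitrile, the barrier is 7.4 kcal/mol, so that 0.3 kcal/mol lies between the two, inside the margin; without the 1.0 kcal/mol of the rule the gap is 0.7 kcal/mol; the margin goes by the span's longer side, so a step past the end that lies nearer the median may still be inside it. On the same geometries the more reliable ωB97M-V/def2-TZVP puts this step's gas-phase barrier 8.3 kcal/mol higher than B3LYP-D3(BJ)/def2-SVP does.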